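Which groups sit on or next to the reacting atoms of `CC[C:5]1=[CH:10][CH2:1][CH:3]=[C:4](C)[CH2:7]1`? The reacting carbons are C1 and C7, two methylene carbons of a six-membered ring. C7 stands between C5, which carries an ethyl group, and C4, which carries a methyl group. C1 stands between C10 and C3, each bearing one hydrogen. C5 is doubly bonded to C10, and C4 is doubly bonded to C3.

What stands on the other side? There are two molecules: `CC[c:5]1[cH:10][cH:1][cH:3][c:4](C)[cH:7]1`, a benzene ring with the ethyl group on C5 and the methyl group on C4, and dihydrogen, `[H][H]`. The step drawn here, read from left to right, is a loss of dihydrogen from a cyclohexa-1,4-diene to an arene.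

Which bonds differ between the two sides? One bond forms: H1-H7 is the new bond, and it joins a hydrogen from C1 to a hydrogen from C7. Two bonds break: H1-C1 and C7-H7. On the product side, C1 and C7 each carry one hydrogen.

The geometries come from B3LYP-D3(BJ)/def2-SVP and stay the same at both levels; reaction energies are differences between the separate, relaxed molecules of the two sides; all energies are electronic energies in the gas phase. This step's reaction energy is 0.1 kcal/mol at B3LYP-D3(BJ)/def2-SVP and 2.8 kcal/mol at ωB97M-V/def2-TZVP: the reaction energy shifts by +2.7 kcal/mol. For this class (117 counted steps), the median shift is +2.7 kcal/mol and eight of ten fall between +2.3 kcal/mol and +3.5 kcal/mol; this step is among those counted and lies inside that span. With a further step of this class in hand, the reaction energy at ωB97M-V/def2-TZVP is estimated as the one at B3LYP-D3(BJ)/def2-SVP plus 2.7 kcal/mol, usually to within 0.8 kcal/mol, that span's farthest reach from its median; the margin is on the shift between the two levels alone, not on how accurate either level is. On this step 0.1 kcal/mol plus 2.7 kcal/mol gives 2.8 kcal/mol, which is the value computed at ωB97M-V/def2-TZVP to the tenth.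

How often such an estimate holds was counted on some computed cases of the class; for further cases it may hold less often.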